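Let us put the step on the board: `C[C:9]#[N+:1][N-:5][C:6](C(F)(F)F)=[CH2:2]>>C[C:9]1=[N:1][N:5]=[C:6](C(F)(F)F)[CH2:2]1`. C9 carries a methyl group and is drawn with a triple bond to N1, which holds a formal positive charge. N5, the next atom along, holds the formal negative charge. C6 carries the trifluoromethyl group, and C2 is a methylene end, drawn with a double bond to C6. The step drawn here, read from left to right, is a 1,5-electrocyclisation of an N-vinyl nitrile imine. Reading across the arrow, we see C9-C2 form, so a five-membered ring closes through C9, N1, N5, C6 and C2. C6-C2 drops to a single bond, and N5-C6 rises to a double bond. C9-N1 is drawn triple on the left and double on the right, and the formal charges are gone from the right-hand side.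

The saddle point and the minima on both sides are optimised at B3LYP-D3(BJ)/def2-SVP in the gas phase, and every other level on our board is a single point on those structures. What is open? How high is the barrier, what is the reaction energy, and how far do these numbers differ from level to level? Barriers are counted from the reactant at its lowest located minimum; unless something else is named they are given in electronic energy, in the gas phase, at B3LYP-D3(BJ)/def2-SVP. The calculation gives a 20.1 kcal/mol barrier in electronic energy above the reactant at its lowest located minimum at B3LYP-D3(BJ)/def2-SVP in the gas phase. For the two ends of the step, we write down a reaction energy in electronic energy between the separate, relaxed molecules of the two sides at B3LYP-D3(BJ)/def2-SVP in the gas phase that comes to -36.1 kcal/mol.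

Next on the board comes another single point, with the same structures underneath. What do we find for the ring closure now? Here the step has an 18.8 kcal/mol barrier in electronic energy above the reactant at its lowest located minimum at B3LYP/6-31G(d)//B3LYP-D3(BJ)/def2-SVP in the gas phase. Its two ends give a reaction energy in electronic energy between the separate, relaxed molecules of the two sides at B3LYP/6-31G(d)//B3LYP-D3(BJ)/def2-SVP in the gas phase that comes to -40.1 kcal/mol. Set against B3LYP-D3(BJ)/def2-SVP, B3LYP/6-31G(d)//B3LYP-D3(BJ)/def2-SVP lowers the barrier, counted from the reactant at its lowest located minimum, by 1.3 kcal/mol, both in electronic energy in the gas phase.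

That leaves one more single point on those structures. What does this one give for the same saddle point? We note a 21.4 kcal/mol barrier in electronic energy above the reactant at its lowest located minimum at M06-2X/def2-TZVP//B3LYP-D3(BJ)/def2-SVP in the gas phase. For the two ends, the board now carries a reaction energy in electronic energy between the separate, relaxed molecules of the two sides at M06-2X/def2-TZVP//B3LYP-D3(BJ)/def2-SVP in the gas phase that comes to -40.4 kcal/mol. Set against B3LYP-D3(BJ)/def2-SVP, M06-2X/def2-TZVP//B3LYP-D3(BJ)/def2-SVP raises the barrier, counted from the reactant at its lowest located minimum, by 1.3 kcal/mol, both in electronic energy in the gas phase.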